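`C[C:2]1=[C:7](C(F)(F)F)[CH2:3][O:1][C:9](=O)[CH2:6]1`

The one position that varies in this series is the group on C2, and seven groups are tried there: methyl, chloro, 3,5-difluorophenyl, 4-methoxyphenyl, 4-cyanophenyl, 4-fluorophenyl and bromo. The methyl member can stand for the drawn change in all of them: `C[C:2]1=[C:7](C(F)(F)F)[CH2:3][O:1][C:9](=O)[CH2:6]1>>C[C:2]([C:7](C(F)(F)F)=[CH2:3])=[CH2:6].O=[C:9]=[O:1]`. Its reactant, `C[C:2]1=[C:7](C(F)(F)F)[CH2:3][O:1][C:9](=O)[CH2:6]1`, is a six-membered cyclic ester. The ring runs through O1, C9, C6, C2, C7 and C3; C9 carries the carbonyl oxygen, C7 carries the trifluoromethyl group, and C2 and C7 share the ring double bond.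

In every member two ring bonds break, C6-C9 and C3-O1, and carbon dioxide leaves, built from C9, O1 and the carbonyl oxygen. O1-C9 gains double-bond character, C6-C2 rises to a double bond, C7-C3 rises to a double bond, and C2-C7 drops to a single bond. What remains is a diene with the trifluoromethyl group on C7 and the varied group on C2. The varied group stands on a ring atom whose two ring bonds both change.

As drawn, the members fall into three sets. In the chloro member, `O=[C:9]1[CH2:6][C:2](Cl)=[C:7](C(F)(F)F)[CH2:3][O:1]1`, and the bromo member, `O=[C:9]1[CH2:6][C:2](Br)=[C:7](C(F)(F)F)[CH2:3][O:1]1`, a halogen is bonded to C2. In the methyl member a saturated carbon is bonded there. In the other four a benzene ring is bonded to C2 through one of its carbons: three of these rings carry a single methoxy, cyano or fluoro group opposite that link, and the ring of the 3,5-difluorophenyl member, `O=C1CC(c2cc(F)cc(F)c2)=C(C(F)(F)F)CO1`, carries two fluorine atoms.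

How high is the barrier to losing carbon dioxide, and how wide is its spread across these groups? Does a second quantity vary along with it? How far have the two breaking bonds come at the transition state?

Energies come next. The level is ωB97M-V/def2-TZVP//B3LYP-D3(BJ)/def2-SVP in the gas phase and the energies are given in electronic energy, unless something else is named; a barrier is counted from the reactant at its lowest located minimum. Taking neighbours in turn, the barrier in electronic energy above the reactant at its lowest located minimum at ωB97M-V/def2-TZVP//B3LYP-D3(BJ)/def2-SVP in the gas phase for the methyl member, 44.1 kcal/mol, and that for the chloro member, 44.8 kcal/mol, are about the same. Among the benzene-ring groups, the barrier in electronic energy above the reactant at its lowest located minimum at ωB97M-V/def2-TZVP//B3LYP-D3(BJ)/def2-SVP in the gas phase for the 4-methoxyphenyl member, 43.3 kcal/mol, and that for the 4-cyanophenyl member, 44.2 kcal/mol, are about the same. Next comes a barrier of 44.3 kcal/mol in electronic energy above the reactant at its lowest located minimum at ωB97M-V/def2-TZVP//B3LYP-D3(BJ)/def2-SVP in the gas phase for the 3,5-difluorophenyl member. For one further pair, the barrier in electronic energy above the reactant at its lowest located minimum at ωB97M-V/def2-TZVP//B3LYP-D3(BJ)/def2-SVP in the gas phase for the bromo member, 45.3 kcal/mol, is higher than that for the 4-fluorophenyl member, 43.7 kcal/mol. The seven barriers span a range of 2.0 kcal/mol between the lowest and the highest value of the barrier in electronic energy above the reactant at its lowest located minimum at ωB97M-V/def2-TZVP//B3LYP-D3(BJ)/def2-SVP in the gas phase in the series. A second figure for the spread is a range of 3.4 kcal/mol between the lowest and the highest value of the barrier in electronic energy above the reactant at its lowest located minimum at B3LYP-D3(BJ)/def2-SVP in the gas phase in the series.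

The energy of the whole change is the next quantity to read across the groups. The two halogen groups give a reaction energy for the chloro member of -0.7 kcal/mol in electronic energy between the separate, relaxed molecules of the two sides at ωB97M-V/def2-TZVP//B3LYP-D3(BJ)/def2-SVP in the gas phase and a reaction energy for the bromo member of -0.8 kcal/mol in electronic energy between the separate, relaxed molecules of the two sides at ωB97M-V/def2-TZVP//B3LYP-D3(BJ)/def2-SVP in the gas phase. The calculation then gives a reaction energy for the methyl member of 1.8 kcal/mol in electronic energy between the separate, relaxed molecules of the two sides at ωB97M-V/def2-TZVP//B3LYP-D3(BJ)/def2-SVP in the gas phase and a reaction energy for the 4-methoxyphenyl member of 1.8 kcal/mol in electronic energy between the separate, relaxed molecules of the two sides at ωB97M-V/def2-TZVP//B3LYP-D3(BJ)/def2-SVP in the gas phase. The fluorinated rings have a reaction energy for the 4-fluorophenyl member of 1.2 kcal/mol in electronic energy between the separate, relaxed molecules of the two sides at ωB97M-V/def2-TZVP//B3LYP-D3(BJ)/def2-SVP in the gas phase and a reaction energy for the 3,5-difluorophenyl member of 0.6 kcal/mol in electronic energy between the separate, relaxed molecules of the two sides at ωB97M-V/def2-TZVP//B3LYP-D3(BJ)/def2-SVP in the gas phase. The remaining ring has a reaction energy for the 4-cyanophenyl member of 0.4 kcal/mol in electronic energy between the separate, relaxed molecules of the two sides at ωB97M-V/def2-TZVP//B3LYP-D3(BJ)/def2-SVP in the gas phase.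

Does the reaction energy go along with the barrier here?

Among the seven members, in every pair that differs in both, the lower barrier in electronic energy above the reactant at its lowest located minimum at ωB97M-V/def2-TZVP//B3LYP-D3(BJ)/def2-SVP in the gas phase goes with the higher reaction energy between the separate, relaxed molecules of the two sides.

Now to the transition state. Bond orders are Wiberg bond orders in the IAO basis, at B3LYP-D3(BJ)/def2-SVP. The transition state is central in all seven members. How far has C3-O1 stretched from group to group? In rising order of the length of C3-O1 at the transition state: the bromo member, 2.14 Å, and the chloro member, 2.14 Å, and the methyl member, 2.14 Å, about the same; the 3,5-difluorophenyl member, 2.18 Å, and the 4-cyanophenyl member, 2.18 Å, and the 4-fluorophenyl member, 2.21 Å, about the same; the 4-methoxyphenyl member, 2.25 Å.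

Which of the two breaking bonds has come further? C3-O1 is further along than C6-C9 at the transition state of the 4-methoxyphenyl member. In bond order, C6-C9 stands at 32% of its change in bond order at the transition state of the 4-methoxyphenyl member, and C3-O1 stands at 74% of its change in bond order. For comparison, at the transition state of the bromo member, C3-O1 is further along than C6-C9. Here C6-C9 stands at 40% of its change in bond order at the transition state of the bromo member, and C3-O1 stands at 69% of its change in bond order.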